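Start from the drawing, `COC(=O)[C@:6]12[CH:4]=[CH:3][C@H:5]([C:8](=O)[O:10]1)[C:11](C)=[CH:2]2>>COC(=O)[c:6]1[cH:4][cH:3][cH:5][c:11](C)[cH:2]1.O=[C:8]=[O:10]`, and read off which groups sit on or next to the reacting atoms. C6 carries the methyl ester group and is also bonded to O10, C4 and C2. C5 carries a hydrogen and is bonded to C8, C3 and C11. C8 is a carbonyl carbon joined to O10 and C5. Next to C5 stands C11, which carries a methyl group and is double-bonded to C2. C2, C3 and C4 each carry a hydrogen.

What skeleton holds these atoms? C6 and C5 are the two bridgeheads, and three bridges of two atoms each run between them: C4 and C3, joined by a double bond; C2 and C11, joined by a double bond; and O10 and C8, the bridge with the carbonyl group. Any two bridges make a six-membered ring with the bridgeheads, so the reactant holds three such rings.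

What comes out at the other end? One product is a benzene ring whose six carbons run C6, C4, C3, C5, C11, C2. The ester group stands on C6 and the methyl group on C11, with C2 and its hydrogen between them, so the two groups are meta to each other. The other product is made of C8, O10 and the carbonyl oxygen on C8.

As drawn, from left to right, this step is a retro-Diels-Alder loss of carbon dioxide from the bicyclic adduct of a 2-pyrone and an alkyne.

Which bonds break? Two bonds break: C5-C8 and C6-O10. The drawing shows no new pair of bonded atoms.

What becomes of the bonds that stay? O10-C8 rises to a double bond, and the departing fragment then has two carbon-oxygen double bonds. C5-C3, C5-C11, C4-C6 and C6-C2, single in the reactant, gain double-bond character as bonds of the benzene ring. C3-C4 and C11-C2, drawn double in the reactant, end as bonds of that same ring. C5 and C6 are each bonded to four atoms in the reactant and to three in the product.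

How do the two breaking bonds differ as drawn? The ester group stays on C6, so C6-O10 ends at the carbon with the ester group. The hydrogen stays on C5, so C5-C8 ends at a carbon next to the methyl-bearing C11.

How far have these two bonds come at the saddle point?

At B3LYP-D3(BJ)/def2-SVP in the gas phase: electronic energies, counted from the minimum at the reactant end of the path; a bond's progress is the share made of its change in Wiberg bond order between the path's two ends. This step's barrier is 11.4 kcal/mol and its reaction energy -58.5 kcal/mol. The saddle point has C5-C8 at 1.70 Å (bond order 0.71) and C6-O10 at 1.92 Å (bond order 0.46).

The 372 steps of its class, computed alike, have a median of 39% for how far the two breaking bonds have come at the saddle point, and eight of ten lie between 36% and 41%; here it is 35% on the mean: this step lies at the lower edge of that span, within a point of its end. These steps split at their median reaction energy, -53.4 kcal/mol: the more downhill half has its saddle points at a median of 39%, the other half at 39%: within a point of each other: in this class the two halves do not part; this step is of the more downhill half. Beside two other classes computed alike, from the most downhill on, each with its median reaction energy and the median of how far the bonds have come at its saddle points: this step's own class, 372 steps: -53.4 kcal/mol, 39%; 35 steps of the kind a haloboration of an alkyne, boron and the halogen adding to one side over four centres: -12.2 kcal/mol, 41%; 181 steps of the kind a 1,3-silyl shift of an allylsilane: +4.2 kcal/mol, 51%.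

Of every 100 steps of this step's class 0 have the bond in C5-C8's place further along at the saddle point, 83 the one in C6-O10's place, and in 17 the two are level or no call can be made; in this step C6-O10 is the further along. A next step of this step's class has 3 points to allow for around the class's median: eight of ten or more of its steps keep within that. On the same geometries the more reliable ωB97M-V/def2-TZVP gives this step a barrier of 16.8 kcal/mol and a reaction energy of -51.2 kcal/mol. At ωB97M-V/def2-TZVP the median reaction energy for this step's class would be about -48 kcal/mol in place of -53.4 kcal/mol.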